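You start with the groups at the reacting atoms, as drawn: `CC[N+:6](=[CH2:9])[CH-:5][C:7]1=[C:3]([CH3:8])CCC1>>CC[N:6]([CH3:9])/[CH:5]=[C:7]1/CCC[C:3]1=[CH2:8]`. The step drawn here, read from left to right, is a [1,6] shift of hydrogen from a methyl group, cis to the dipole on the far carbon of the vinyl group, to the methylene end of a vinyl azomethine ylide, giving an N-methyl-1-aminodiene. What do you have on the left? The ylide is neutral overall, with the formal positive charge on N6 and the formal negative charge on C5. An ethyl group sits on N6, and C5 bears one hydrogen. The methylene carbon C9 carries two hydrogens and is double-bonded to N6. Which hydrogen is at stake? It is H8, one of the three on the methyl carbon C8, and C8 sits on C3. The vinyl double bond C3-C7 lies inside the molecule's ring. That ring has five members, all carbon. And on the right? The aminodiene carries no formal charges. Which bonds to hydrogen change? H8-C9 forms, and H8-C8 breaks. C9 is now a methyl carbon on N6, and C8 is a methylene carbon on C3. The drawing changes among the heavy atoms as well: N6-C9 drops to a single bond, C7-C5 rises to a double bond, C3-C7 drops to a single bond, and C8-C3 rises to a double bond. Where do the two double bonds of the diene stand? C7-C5 and C8-C3 both lie outside the ring, on neighbouring ring atoms. Each reaction energy is the difference between the reactant and the product, each at its lowest located minimum: what the product side has, less what the reactant side has; throughout this class one molecule becomes another; a single level serves throughout, B3LYP-D3(BJ)/def2-SVP in the gas phase, for geometries and harmonic frequencies too. For this step the calculation gives a reaction energy of -18.6 kcal/mol in electronic energy and of -17.8 kcal/mol with zero-point energy: its correction is +0.8 kcal/mol. With the count of molecules unchanged no vibration is won from free motion or lost to it; each vibration holds zero-point energy even at absolute zero, and the correction comes from how stiff the vibrations are on either side. Whatever the class, over 17,607 computed steps in which one molecule becomes another, the largest with 26 non-hydrogen atoms, the median of the corrections is 0.0 kcal/mol and four in five fall between -0.9 kcal/mol and +1.9 kcal/mol; so the rule by the count of molecules reads, for a step of no known class: its electronic reaction energy unchanged, with 1.9 kcal/mol as the margin. Taken by itself, this class has 127 counted steps with a median correction of +1.0 kcal/mol, and +0.6 kcal/mol to +1.6 kcal/mol holds four in five; the step told here stands inside that range. On a further step of the class the estimate of the reaction energy with zero-point energy is its electronic reaction energy plus 1.0 kcal/mol, with a margin of 0.6 kcal/mol, that range's farthest reach from its median, which covers at least four in five of the counted steps; what the margin covers is the correction's spread, not the error of a reaction energy; 0.6 kcal/mol on a median correction of 1.0 kcal/mol: more than half: what the class adds for a further step is the direction of the correction more than a number. On this step the rule by the count of molecules adds nothing: -18.6 kcal/mol against -17.8 kcal/mol computed, 0.8 kcal/mol apart, inside the count's margin of 1.9 kcal/mol. By the class's median, -18.6 kcal/mol plus 1.0 kcal/mol, the estimate for this step is -17.6 kcal/mol: a gap of 0.2 kcal/mol to the computed -17.8 kcal/mol, inside the class's margin of 0.6 kcal/mol; of the two the class's rule lands nearer.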